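Let us start with what the forecaster has on the board and what it lacks. It has the two drawn molecules, the ring they close to, the list of bonds that change, and the method. It has no geometry, no energy, no charge. The drawing is `CC[C:6]#[N+:3][O-:8].CN(C)/[CH:2]=[CH:1]/C#N>>CC[C:6]1=[N:3][O:8][C@H:2](N(C)C)[C@H:1]1C#N`. To fix names, partner A is `CC[C:6]#[N+:3][O-:8]`, which bears N3, C6 and O8, and partner B is `CN(C)/[CH:2]=[CH:1]/C#N`, which bears C1 and C2. In the drawn structures C6-C1 forms and O8-C2 forms, so a five-membered ring closes. C2 carries the dimethylamino group and C1 carries the cyano group.

How does the forecaster get from there to its guesses? The forecaster reasoned that the amino group on C2 and the cyano group on C1 polarise the alkene from its two ends. It expected the carbon-carbon contact to be the tighter of the two at the saddle point, and it expected the oxygen-carbon contact to be much longer. The forecaster pictured positive charge at C2 being steadied by the amino nitrogen, with negative charge expected near C1 and on O8. The forecaster judged that the atoms would have moved only a small part of the way toward the closed ring, and it expected the three-atom unit of the oxide to be still close to linear. On the barrier, the forecaster thought that the electronic climb would be low for so polarised an alkene. It expected the free-energy cost of bringing two molecules together to come on top of that.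

Now we walk through the computed saddle point, whose reacting atoms form a ring of five atoms. We begin with the carbon-carbon contact, which the optimised structure has as C6-C1 at 2.14 Å at the transition state. The forecast of 2.05 Å for C6-C1 came out 0.09 Å too short, which counts as a hit. Across the ring, the oxygen-carbon contact appears as O8-C2 at 2.42 Å. On that length, the forecast of 2.65 Å for O8-C2 came out 0.23 Å too long.

Next we ask how far the bonding itself has come, and for that we need a convention: charges are IAO charges and bond orders are Wiberg bond orders in the IAO basis, at B3LYP-D3(BJ)/def2-SVP. In these terms C6-C1 has covered 35% of the way to its product bond order at the transition state, and O8-C2 has covered 19% of the way to its product bond order. As a single figure for the pair, on average the two forming bonds stand at 27% of their change in bond order. As for where the saddle point lies on the path, the blind forecast that the transition state would be early holds: the saddle point is early.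

What does it cost to bring the two partners into this shape? One more convention before any energy: energies are given in free energy (harmonic, 1 atm) at M06-2X/def2-TZVP//B3LYP-D3(BJ)/def2-SVP in the gas phase, unless something else is named, and a barrier is counted from the separated molecules. The split of the electronic climb is this: the 21.6 kcal/mol of electronic energy to distort partner A, the 5.6 kcal/mol of electronic energy to distort partner B and the electronic interaction energy of -20.2 kcal/mol between them add up to the barrier of 7.0 kcal/mol in electronic energy above the separated molecules at B3LYP-D3(BJ)/def2-SVP in the gas phase.

That leaves the height in free energy, and we want it from several functionals on the same geometries. Side by side, the barrier in free energy (harmonic, 1 atm) above the separated molecules in the gas phase, always with the saddle point and the minima on both sides as optimised at B3LYP-D3(BJ)/def2-SVP, comes to 20.5 kcal/mol at B3LYP-D3(BJ)/def2-SVP, 18.8 kcal/mol at B3LYP-D3(BJ)/6-31G(d), 24.4 kcal/mol at ωB97M-V/def2-TZVP, 24.2 kcal/mol at ωB97X-D/def2-SVP and 27.5 kcal/mol at M06-2X/def2-TZVP. Against the final entry of that row, the blind forecast of 20.5 kcal/mol for the barrier in free energy (harmonic, 1 atm) above the separated molecules at M06-2X/def2-TZVP//B3LYP-D3(BJ)/def2-SVP in the gas phase came out 7.0 kcal/mol too low.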